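How high is the barrier for this step at rhodium? Take the step as drawn, from the first complex to the last. `[Rh+2:5]<-1<-2<-3<-4(<-[n:4]5c(ccc(c5)-c5ccc(cc5)O)-c5[cH:6]cc(cc5)O)([O:3]C(C)=[O:1])<-[cH]5[cH]4[cH-]1[cH]3[cH]25>>[Rh+2:5]<-1<-2<-3<-4<-5(<-[cH]6[cH]4[cH]1[cH-]2[cH]63)([c:6]1cc(O)ccc1-c1ccc(c[n:4]51)-c1ccc(cc1)O)<-[O:3]=C([OH:1])C` A neural network potential named OrbMol v2 provided both geometries and energies. The ligands on Rh5 at the start include cyclopentadienyl and acetate, and the pyridine nitrogen N4 sits on the metal as well. The aryl ring carrying C6 hangs from the pyridine and bears a hydroxyl group. What happens here is a carbon-hydrogen cleavage at rhodium in which a bound carboxylate takes the hydrogen. In the drawing Rh5-C6 and H6-O1 form while C6-H6 breaks. At the start C6 touches Rh5, though no bond is drawn. The start is the form with one carboxylate arm free, and the cost of getting there from the chelate is not counted. This is a single step of the cycle, from a complex taken as formed.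

A forecaster was given the drawing, the kind of step and a note on the starting form, and no number. The forecaster read a cationic trivalent rhodium held by a bare cyclopentadienyl ring, N4 and an acetate on O3 alone, with O1 free and pointed towards H6. With C6 already touching Rh5, the costly opening of the chelate and the approach of the aryl ring counted as paid, leaving only the internal proton shift, and the forecaster looked for a small barrier. The electron-poor cationic centre, with a ring less donating than a fully methylated one, seemed likely to hold the C6-H6 bond well and acidify it, while O1 served as a well-placed internal base. The hydroxyl group meta to C6 and the distant hydroxyphenyl group on the pyridine were set aside as having little effect. The new rhodium-aryl bond, the new chelate ring and the strong O1-H6 bond, with acetic acid still held through O3, pointed to a modestly downhill step. At the transition state the forecaster pictured Rh5-C6 almost formed, since the metal already gripped the carbon, and the proton in mid-transfer.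

OrbMol v2 was fitted to ωB97M-V/def2-TZVPD, and a small network trained at this level on like steps corrected its electronic energies. The system is a singly charged cation, treated without a counterion. The scale is gas-phase electronic energy, from the starting form. The calculation puts a saddle point 3.4 kcal/mol above the start on this path. The barrier belongs to a single initial conformer. On the barrier the forecaster said 7.0 kcal/mol, which is 3.6 kcal/mol too high. Zero-point energy is missing from the electronic energies, while a hydrogen moves in this step. Counted from the start, the final form is 17.2 kcal/mol lower. That leaves a barrier of 20.6 kcal/mol for the way back. The guess of -5.0 kcal/mol for end minus start ended up 12.2 kcal/mol too high. In the final drawing acetic acid stays on Rh5 through O3, and a five-membered ring joins Rh5, C6 and N4.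

Now to the distances, with the metal and its carbon first. Rh5-C6 moves from 2.53 Å through 2.20 Å in the transition state to 2.02 Å. On Rh5-C6 in the transition structure the forecaster offered 2.17 Å, which is 0.03 Å too short. The carbon end of the moving hydrogen comes next. C6-H6 runs from 1.09 Å in the reactant form to 1.28 Å at the transition state. The guess for C6-H6 at the saddle point, 1.33 Å, turned out 0.05 Å too long. The oxygen end completes the transfer. At the transition state H6-O1 is 1.41 Å, in the product form 0.98 Å. The angle C6-H6-O1 measures 163° at the saddle point. Rh5-O3 is 2.02 Å in the reactant form, 2.06 Å in the transition structure and 2.14 Å in the product form. The angle N4-Rh5-C6 is 78° in the transition structure and 79° in the product form.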